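I start with the drawing: `O=[C:5]=[C:3](Cl)Cl.CC(C)(Br)[C:9]#[CH:4]>>CC(C)(Br)[C:9]1=[CH:4][C:3](Cl)(Cl)[C:5]1=O`. Partner A is `O=[C:5]=[C:3](Cl)Cl`, which bears C3 and C5, and partner B is `[CH:4]#[C:9]C(C)(C)Br`, which bears C4 and C9. C3 bears both chlorine atoms and is double-bonded to C5. C5 bears the oxygen atom. On the other molecule, C4 bears one hydrogen and is triple-bonded to C9. C9 is attached to a carbon that bears a bromine atom and two methyl groups. The step drawn here, read from left to right, is a [2+2] cycloaddition of a ketene with an alkyne to a cyclobutenone.

Now I list the bond changes. Two bonds form: C3-C4 and C5-C9. No bond breaks in the drawing. C3-C5 drops to a single bond. C9-C4 is drawn triple on the left and double on the right. The product holds a four-membered ring.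

That leaves three open questions. Do the two new bonds grow in step? Where on the path does the transition state lie? Which partner gives electrons?

I take the geometry now. The optimised transition state has C3-C4 at 2.76 Å and C5-C9 at 1.74 Å at the transition state. For scale, I look at the finished ring, with C3-C4 at 1.51 Å at the product end of the path and C5-C9 at 1.50 Å.

Lengths alone are a crude gauge, so I turn to bond orders. Here, by bond order is meant the Wiberg bond order in the IAO basis, by charge the IAO charge, at B3LYP-D3(BJ)/def2-SVP. The same structure has C3-C4 with a bond order of 0.15 at the transition state and C5-C9 with a bond order of 0.53. At the transition state, C5-C9 is further along than C3-C4. In terms of progress, C3-C4 has made 14% of its change in bond order at the transition state, and C5-C9 has made 53% of its change in bond order.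

Next, the position on the path. The two forming bonds have made 34% of their change in bond order on average, and the saddle point is early.

Now the electrons. Partner B has given up 0.26 e of charge at the transition state, and partner A has taken up 0.26 e of charge at the transition state. I check the orbitals as well. Among them, the gap from the HOMO of partner B to the LUMO of partner A at B3LYP-D3(BJ)/def2-SVP, 4.7 eV, is smaller than the gap from the HOMO of partner A to the LUMO of partner B at B3LYP-D3(BJ)/def2-SVP, 5.5 eV.

What does it cost to bend each partner into shape? That question needs energies, so I fix the convention: the level is ωB97M-V/def2-TZVP//B3LYP-D3(BJ)/def2-SVP in the gas phase, the energies are given in electronic energy and a barrier is counted from the complex of the two partners, unless something else is named. Partner A takes 28.4 kcal/mol of electronic energy to distort partner A into its transition-state shape at B3LYP-D3(BJ)/def2-SVP in the gas phase. Partner B takes 7.5 kcal/mol of electronic energy to distort partner B into its transition-state shape at B3LYP-D3(BJ)/def2-SVP in the gas phase. Against these costs stands an electronic interaction energy of -24.6 kcal/mol between the two distorted partners at the transition state at B3LYP-D3(BJ)/def2-SVP in the gas phase.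

How high is the step? The calculation puts it at a 22.2 kcal/mol barrier above the complex of the two partners, in electronic energy at ωB97M-V/def2-TZVP//B3LYP-D3(BJ)/def2-SVP in the gas phase.

Where does it end? The path closes with a reaction energy of -53.7 kcal/mol between the minima at the two ends of the path, in electronic energy at ωB97M-V/def2-TZVP//B3LYP-D3(BJ)/def2-SVP in the gas phase.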